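`COC(=O)N[c:1]1nc[cH:5][n:7][n:8]1.CC(C)(F)[C:4]#[CH:6]`

C1-C4 and C5-C6 have to form, and C1-N8 and N7-C5 have to break, in the reaction `COC(=O)N[c:1]1nc[cH:5][n:7][n:8]1.CC(C)(F)[C:4]#[CH:6]>>COC(=O)N[c:1]1nc[cH:5][cH:6][c:4]1C(C)(C)F.[N:7]#[N:8]`. The six-membered ring of `COC(=O)N[c:1]1nc[cH:5][n:7][n:8]1` holds N7 and N8 side by side, with C1 bonded to N8 and C5 bonded to N7, and the nitrogen of the carbamate group stands on C1. The alkyne `[CH:6]#[C:4]C(C)(C)F` offers C4, which bears the fluorinated carbon, and C6, which bears hydrogen. C4 goes to C1 and C6 goes to C5, so the new ring of `COC(=O)Nc1ncccc1C(C)(C)F` carries the fluorinated group beside the carbamate group, and N7 and N8 leave as `N#N`. As drawn, from left to right, this step is a Diels-Alder reaction of a triazine or pyridazine with an alkyne in which dinitrogen leaves in the same kinetic step. From the saddle point the path followed at this level leads down to the aromatic ring and dinitrogen and passes the bicyclic adduct's geometry without stopping at a minimum.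

How high is the climb to this saddle point, and what does a single figure for it mean? One saddle point carries several correct barriers, according to the kind of energy and the zero of the count. Throughout, the level is ωB97M-V/def2-TZVP//B3LYP-D3(BJ)/def2-SVP in the gas phase, the energies are given in electronic energy and a barrier is counted from the separated molecules, unless something else is named. The starting figure is a barrier of 24.4 kcal/mol at ωB97M-V/def2-TZVP//B3LYP-D3(BJ)/def2-SVP in the gas phase, in electronic energy, above the separated molecules. Zero-point energy is the vibrational energy that a molecule retains even in its lowest vibrational state. Including it gives a barrier of 25.2 kcal/mol at ωB97M-V/def2-TZVP//B3LYP-D3(BJ)/def2-SVP in the gas phase, in electronic energy with zero-point energy, above the separated molecules. Next comes a barrier of 24.5 kcal/mol at ωB97M-V/def2-TZVP//B3LYP-D3(BJ)/def2-SVP in the gas phase, in enthalpy, above the separated molecules. Going from electronic energy to free energy (harmonic, 1 atm) at B3LYP-D3(BJ)/def2-SVP in the gas phase raises the barrier, counted from the separated molecules, by 15.0 kcal/mol. With the triple-zeta energies, the saddle point stands at a barrier of 39.4 kcal/mol at ωB97M-V/def2-TZVP//B3LYP-D3(BJ)/def2-SVP in the gas phase, in free energy (harmonic, 1 atm), above the separated molecules. A different treatment of the low modes brings a barrier of 39.8 kcal/mol at ωB97M-V/def2-TZVP//B3LYP-D3(BJ)/def2-SVP in the gas phase, in free energy (low modes after Grimme, 1 atm), above the separated molecules. The standard state is the final choice, and the harmonic treatment there gives a barrier of 37.5 kcal/mol at ωB97M-V/def2-TZVP//B3LYP-D3(BJ)/def2-SVP in the gas phase, in free energy (harmonic, 1 M), above the separated molecules. The corresponding figure with the low-mode treatment is a barrier of 37.9 kcal/mol at ωB97M-V/def2-TZVP//B3LYP-D3(BJ)/def2-SVP in the gas phase, in free energy (low modes after Grimme, 1 M), above the separated molecules.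

From where should the count start? For the same saddle point, a second zero gives a barrier of 32.3 kcal/mol at ωB97M-V/def2-TZVP//B3LYP-D3(BJ)/def2-SVP in the gas phase, in electronic energy, above the complex of the two partners. Its free-energy counterpart is a barrier of 33.7 kcal/mol at ωB97M-V/def2-TZVP//B3LYP-D3(BJ)/def2-SVP in the gas phase, in free energy (low modes after Grimme, 1 M), above the complex of the two partners. With the smaller basis set of the geometry level, counted from the complex of the two partners the barrier in electronic energy at B3LYP-D3(BJ)/def2-SVP in the gas phase is 11.5 kcal/mol higher than counted from the separated molecules. Keep basis-set superposition in mind: with a double-zeta basis, partners that sit close use each other's basis functions, so the complex and the saddle point both come out a few kcal/mol too low relative to the separated molecules. What remains is where the step leads. The step has a -89.5 kcal/mol reaction energy at B3LYP-D3(BJ)/def2-SVP in the gas phase, in electronic energy, between the minima at the two ends of the path. The path has a -93.0 kcal/mol reaction energy at ωB97M-V/def2-TZVP//B3LYP-D3(BJ)/def2-SVP in the gas phase, in electronic energy, between the minima at the two ends of the path.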